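Two bonds to track in `COc1ccc(/C=C(\C#N)[S@+:2](c2cc(OC)c(OC)c(OC)c2)[O-:7])cc1[O-].C[CH2:8][Br:9]>>COc1ccc(/C=C(\C#N)[S@+:2](c2cc(OC)c(OC)c(OC)c2)[O:7][CH2:8]C)cc1[O-].[Br-:9]`: O7-C8 forms and C8-Br9 breaks. O7 is the oxygen on the sulfur S2, drawn with a formal negative charge; C8 is the methylene carbon of the bromoethane, and on the product side Br9 stands alone as bromide. The substrate carries a second oxygen with a formal negative charge, on the ring, and the drawn step leaves that one untouched.

The step is an SN2 attack on an alkyl halide by an anion.

Open questions for later me: how high is the barrier at this one saddle point? What happens to that figure when the kind of energy changes? And what happens when the count begins somewhere else?

Convention for these notes: barriers start from the isolated molecules, in gas-phase electronic energy, except where stated. OrbMol v2 (a neural network potential) provided the energies and coordinates.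

The calculation gives this step a 19.7 kcal/mol barrier, in electronic energy, above the isolated molecules. A single starting conformer underlies the barrier.

The menu of energies here goes straight on to free energy, so one note on the low modes. In Grimme's treatment each vibration's entropy lies between that of a harmonic oscillator and that of a free rotor, nearer the rotor the softer the vibration, while zero-point energy and enthalpy stay harmonic.

The barrier measured from the isolated molecules goes up by 13.1 kcal/mol once free energy (298 K and 1 atm, low modes treated after Grimme) is used instead of electronic energy. The computed figure for this saddle point is now a 32.8 kcal/mol barrier, in free energy, above the separated molecules.

Now the other question: from where is the count taken? The same saddle point can be measured from two different zeros. Counting from the complex of both partners instead of the separated molecules adds 9.6 kcal/mol to the electronic barrier. That second zero carries a 29.3 kcal/mol barrier, in electronic energy, above the complex of both partners. Its free-energy counterpart is a 29.3 kcal/mol barrier, in free energy, above the complex of both partners. The potential was fitted to ωB97M-V/def2-TZVPD.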